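The bonds to make and break come straight from the drawing: `c1(cc(OC)c(OC)c(OC)c1)N1[C@:7]([CH2:8]SC1=S)(c1c(Cl)cc(Cl)cc1)[O:5][C:1](=[O:3])C>>s1c(=S)n([c:7](-c2ccc(Cl)cc2Cl)[cH:8]1)-c1cc(OC)c(c(c1)OC)OC.[C:1](=[O:5])([OH:3])C`. O3-H8 forms, while C7-O5 and C8-H8 break. In kind, the step is a loss of acetic acid from an acetate.

Now the neighbours. C7 is a ring carbon with four groups on it: the ring nitrogen, C8, a dichlorophenyl group and the acetate oxygen O5. C8 is a methylene bonded to the ring sulfur, and H8 is one of its two hydrogens. The ring nitrogen carries the trimethoxyphenyl group. The ring itself has five atoms. The acetate needs a careful look. O5 is the oxygen on C7, and O3 is the carbonyl oxygen on C1. O3 picks up H8, so the oxygen that leaves C7 is a different oxygen from the one that takes the hydrogen. In the same step, C1-O3 becomes a single bond, O5-C1 turns into a double bond, and C8-C7 gains double-bond character.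

Take the two bonds that break: the computed structure shows C7-O5 of length 1.45 Å in the path's first minimum, with C8-H8 of length 1.08 Å at the path's reactant end. At the saddle point, how far is O5 from C7, how far is H8 from C8, and how far is H8 from O3? The calculation finds lengths of 1.55 Å for O3-H8 and 2.55 Å for C7-O5 and 1.18 Å for C8-H8 at the saddle. For the new bond, the product has an O3-H8 separation of 0.97 Å at the path's product end.

What about the bonding itself? On that question, Wiberg bond orders were computed with GFN2-xTB. The two breaking bonds show a C7-O5 bond order of 0.06 in the transition structure and a C8-H8 bond order of 0.68, and the forming one has an O3-H8 bond order of 0.19. And what of the acetate's two carbon-oxygen bonds and the ring bond between C8 and C7? The computed structure has a C1-O3 bond order of 1.43 and an O5-C1 bond order of 1.50, along with a C8-C7 bond order of 1.16.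

How high is the climb? For the energies, gas-phase electronic energy is meant, measured from the reactant-side minimum. The origin of both energies and geometries is OrbMol v2, which is a neural network potential. The potential approximates ωB97M-V/def2-TZVPD. A small network taught on similar steps at the potential's target DFT level corrected each electronic energy. The computation shows a 28.0 kcal/mol barrier for this step. Where does the step finish? The computed result is a -4.4 kcal/mol reaction energy between the minima at either end, where the products remain together as one complex. A single initial conformer underlies the barrier. Zero-point energy is not part of the electronic energies, while a hydrogen moves in this step.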